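`CC(=O)[C-:2]([N+:4](c1c(F)c(F)c(F)c(F)c1F)=[CH2:5])[C:1](C)=[O:3]`

Two acetyl groups and the nitrogen N4 sit on the carbon C2 in the step drawn as `CC(=O)[C-:2]([N+:4](c1c(F)c(F)c(F)c(F)c1F)=[CH2:5])[C:1](C)=[O:3]>>CC(=O)[C:2]1=[C:1](C)[O:3][CH2:5][N:4]1c1c(F)c(F)c(F)c(F)c1F`. The step drawn here, read from left to right, is a ring closure of an acyl azomethine ylide to a 4-oxazoline. In the reactant, C2 bears the formal negative charge and N4 the formal positive charge. N4 also bears a pentafluorophenyl ring and a double bond to the methylene carbon C5, which carries two hydrogens and no other substituent. One of the acetyl groups supplies C1 and O3: C1 is its carbonyl carbon, with a methyl group on it, and O3 is its oxygen, joined to C1 by a double bond. The atoms C5, N4, C2, C1 and O3 form an open chain, with the methylene carbon at one end and the carbonyl oxygen at the other. C5-O3 forms between these two ends. C2-C1 rises to a double bond. N4-C5 drops to a single bond, and C1-O3 drops to a single bond. The product has a new five-membered ring that holds one oxygen and one nitrogen, and both formal charges are gone. In that ring C5 is a methylene group between N4 and O3, and C1 bears the methyl group and O3.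
Geometries from B3LYP-D3(BJ)/def2-SVP; on them electronic energies in the gas phase, barriers from the reactant at its lowest located minimum. The barrier of this step: 2.9 kcal/mol at M06-2X/def2-TZVP; 1.6 kcal/mol at ωB97M-V/def2-TZVP; the move, -1.3 kcal/mol. For that change the class's median is -2.7 kcal/mol over 55 steps computed alike; eight of ten lie between -2.9 kcal/mol and -2.1 kcal/mol; this step lies over the upper end of that span. The barrier at ωB97M-V/def2-TZVP of a next step computed alike is estimated by its barrier at M06-2X/def2-TZVP with the class's median added, give or take 0.6 kcal/mol: of the steps counted, eight of ten or more bear that out. Left as it stands, this step's 2.9 kcal/mol at M06-2X/def2-TZVP lies 1.3 kcal/mol from its barrier at ωB97M-V/def2-TZVP; the median puts the sum at 0.2 kcal/mol, a distance of 1.4 kcal/mol: outside the allowance; for this one step adding the median widens the miss. This step is one of the 55 steps counted.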